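I start at the reactant end of the path, with the two molecules as drawn and every bond still in its drawn place. The reaction is `C[CH:8]=[N+:6]=[N-:9].C[C:1]#[C:5]c1ccco1>>C[C@H:8]1[N:6]=[N:9][C:1](C)=[C:5]1c1ccco1`.

As drawn, from left to right, this step is a 1,3-dipolar cycloaddition of a diazo compound to an alkyne.

I take the diazo compound, `C[CH:8]=[N+:6]=[N-:9]`. C8 carries a methyl group and a hydrogen, and a double bond joins it to N6. N6 bears the formal plus charge. N9 is the terminal nitrogen and bears the formal minus charge. So the chain C8, N6, N9 has three atoms, with C8 and N9 at its two ends.

Now the alkyne, `C[C:1]#[C:5]c1ccco1`. C1 carries a methyl group. C5 carries the furan ring. A triple bond joins C1 and C5, and these two atoms are the ends I have to connect to the chain.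

Now the product, `C[C@H:8]1[N:6]=[N:9][C:1](C)=[C:5]1c1ccco1`. Its ring has five members: C8, N6, N9, C1 and C5. I check the neighbours in that ring. C8 stands next to C5, and N9 stands next to C1. C8 keeps its methyl group and its hydrogen. C1 keeps its methyl group. C5 keeps the furan ring, and none of the bonds inside the furan ring changes as drawn. The formal charges are gone.

I commit to the bookkeeping. Two bonds form: C8-C5 and N9-C1. C8-N6 drops to a single bond. C5-C1 is triple on the left and double on the right.

That settles the drawing. Now I need numbers, so I fix my terms. Unless something else is named, barriers are counted from the complex of the two partners and given in electronic energy, in the gas phase, at B3LYP-D3(BJ)/def2-SVP. Bond orders are Wiberg bond orders in the IAO basis and charges are IAO charges.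

I watch two pairs of atoms: C8 with C5, and N9 with C1. 26% into the stretch of the path in which the bonds change, the electronic energy at B3LYP-D3(BJ)/def2-SVP in the gas phase stands at 16.1 kcal/mol above the complex of the two partners; C8-C5 is 2.37 Å long (bond order 0.20), N9-C1 is 2.38 Å long (0.18).

Where does the transition state lie? The transition state is reached at 32% of the stretch of the path in which the bonds change.

How high is it? The computed climb comes to a 16.5 kcal/mol barrier above the complex of the two partners, in electronic energy at B3LYP-D3(BJ)/def2-SVP in the gas phase. Right beside it stands an 18.1 kcal/mol barrier above the complex of the two partners, in electronic energy at ωB97M-V/def2-TZVP//B3LYP-D3(BJ)/def2-SVP in the gas phase.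

Is this transition state early or late? Early or late is judged here by the bond orders: on average the two forming bonds have come 24% of their way at the transition state (early under 40%, late over 60%), which makes it early; the place on the way, in per cent of the stretch, is a second measure. The path runs in one stage.

I go on along the path and return to C8-C5 and N9-C1. 74% into the stretch of the path in which the bonds change, the electronic energy at B3LYP-D3(BJ)/def2-SVP in the gas phase stands at 13.2 kcal/mol below the complex of the two partners; C8-C5 is 1.76 Å long (bond order 0.84), N9-C1 is 1.85 Å long (0.77). From the point at 74% of that stretch the energy has 38.9 kcal/mol yet to fall to the minimum at the product end of the path. The calculation gives a -52.1 kcal/mol reaction energy between the minima at the two ends of the path, in electronic energy at B3LYP-D3(BJ)/def2-SVP in the gas phase.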